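Which bonds have to be made and broken in `C=[CH:5][O:3][CH2:2][N:1](C)C>>[O:3]=[CH2:2].C=[CH:5][N:1](C)C`, and what barrier does the step have? A carbon-nitrogen bond forms, a carbon-nitrogen bond breaks, a carbon-oxygen bond breaks and a carbon-oxygen single bond becomes a double bond: this pattern the step shares with the other members of its class, steps that start from one molecule, all from two public data sets, all recomputed alike. For the class it counts which bonds change and which of them share an atom, nothing else in the molecule; no member has more than 10 non-hydrogen atoms. The bond to be made is N1-C5, between the nitrogen and the vinyl carbon. The bonds to be broken are C5-O3 and C2-N1, and C2-O3 rises to a double bond. The reactant `C=[CH:5][O:3][CH2:2][N:1](C)C` is an open chain, a vinyl ether whose oxygen O3 carries a dimethylaminomethyl group. C5 is the inner carbon of the vinyl group: it bears one hydrogen, a double bond to an unlabelled methylene end and the single bond to O3. O3 links C5 to C2. C2 is a methylene carbon with two hydrogens, placed between O3 and N1. N1 is a tertiary amine nitrogen with two methyl groups besides C2. No atom carries a formal charge. The reacting atoms N1, C2, O3 and C5 form a ring of four atoms at the saddle point. One molecule gives two: formaldehyde `[CH2:2]=[O:3]`, whose C2 bears O3 alone besides its hydrogens, and the enamine `C=[CH:5][N:1](C)C`, whose N1 now bears C5 in place of C2. Geometries from B3LYP-D3(BJ)/def2-SVP; on them electronic energies in the gas phase, barriers from the minimum at the reactant end of the path. At B3LYP/def2-SVP this step's barrier is 58.9 kcal/mol, at B3LYP-D3(BJ)/def2-SVP 56.9 kcal/mol: a move by -2.0 kcal/mol. The class's own record, 128 steps computed alike: a median move of -0.9 kcal/mol, eight of ten from -2.0 kcal/mol to -0.4 kcal/mol: this step lies at the lower edge of that span. The class's median move, -0.9 kcal/mol, is smaller than the allowance, so it is the allowance that counts; take the barrier at B3LYP/def2-SVP of a next step computed alike and add the median of its class; the barrier at B3LYP-D3(BJ)/def2-SVP should lie within 1.1 kcal/mol of that: eight of ten or more of the counted steps lay inside. If nothing is added, this step's barrier at B3LYP/def2-SVP is 2.0 kcal/mol off the one at B3LYP-D3(BJ)/def2-SVP; the class's median added gives a sum of 58.0 kcal/mol, 1.1 kcal/mol away: within the allowance. This step belongs to the 128 steps counted.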